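`C[N:5]=[CH2:9].C[CH:8]([OH:2])[NH2:1]>>C[C-:8]=[NH2+:1].C[NH:5][CH2:9][OH:2]` The drawing shows an amino alcohol whose central carbon carries a methyl group, a hydrogen, a hydroxyl group and an amino group, beside an imine with a terminal methylene end. Two bonds form, H8-N5 and O2-C9, and two bonds break, C8-H8 and C8-O2. In the naming of the molecules, partner A is `C[CH:8]([NH2:1])[OH:2]`, which bears N1, O2, H8 and C8, and partner B is `[CH2:9]=[N:5]C`, which bears N5 and C9. In the computed path, where the path begins and where it ends, the molecules lie side by side in one complex.

Bond by bond, the Wiberg order (IAO basis, at B3LYP-D3(BJ)/def2-SVP) at the reactant end of the path, then at the transition state, then at the product end: H8-N5 0.01, 0.17, 0.83; O2-C9 0.01, 0.72, 0.91; C8-H8 0.92, 0.75, 0.08; C8-O2 0.92, 0.17, 0.00; C8-N1 1.05, 1.55, 1.67; C9-N5 1.98, 1.28, 1.09. The synchronicity at the transition state is 0.60: it is counted only over the bonds that form or break (H8-N5, O2-C9, C8-H8 and C8-O2), not over those that only change their order, and 1 would mean that all of them have gone through the same share of their change in bond order.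

The IAO charges on the named atoms, at B3LYP-D3(BJ)/def2-SVP, in e, again at the reactant end of the path, the transition state and the product end: N1 -0.54, -0.34, -0.32; C8 0.21, 0.14, -0.12; H8 0.12, 0.20, 0.24; N5 -0.25, -0.53, -0.40; C9 -0.10, 0.05, 0.07; O2 -0.57, -0.60, -0.57. N5 is the imine nitrogen, joined to a methyl group and to the methylene carbon C9, and it accepts H8; at the transition state N5 is more negative than at the reactant end of the path, by 0.28 e, and than at the product end, by 0.13 e. N1 is the nitrogen of the amino group, attached to the carbon that gives up both its hydrogen and its hydroxyl group; among the named atoms N1 has become more positive by 0.20 e on the way to the transition state, more than any other. The hydroxyl group leaves with O2 for the methylene end of the imine, and partner A as a whole bears a net charge of +0.33 e at the transition state: it has given up that much negative charge to the other partner. Reactant end of the path, transition state, product end: in that order, the sum of the Wiberg orders of the changing bonds that end at one atom: N5 (H8-N5 and C9-N5): 1.99, 1.45, 1.92, the transition state's the lowest of the three. Of every 100 named atoms, in the steps computed for this set as this one was, that have two or more changing bonds and are more negative at the transition state than at either end of the path, the sum of these bonds' orders is lowest at the transition state, by 0.10 or more against both ends, in 95, neither lowest nor highest by that much in 5, and highest in 0; N5 is one of the 95 with the lowest sum at the transition state. For the passage of the hydroxyl group and H8 from one molecule to the other, the calculation finds a 56.8 kcal/mol barrier in electronic energy above the separated molecules at ωB97M-V/def2-TZVP//B3LYP-D3(BJ)/def2-SVP in the gas phase.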